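`O=c1o[cH:7][cH:1][cH:9][cH:8]1.CC(=O)N(C)[C:5](C)=[CH2:6]`

The pyrone ring carries its carbonyl group on the carbon next to C8 and its ring oxygen on C7, as drawn in `O=c1o[cH:7][cH:1][cH:9][cH:8]1.CC(=O)N(C)[C:5](C)=[CH2:6]>>CC(=O)N(C)[C@:5]1(C)[C@@H:8]2C(=O)O[C@@H:7]([CH:1]=[CH:9]2)[CH2:6]1`. C1 and C9 lie between C7 and C8. On the other partner, C5 bears a methyl group and the amide nitrogen, and C6 is a methylene end. As drawn, from left to right, this step is a Diels-Alder reaction of a 2-pyrone with an alkene. Two new bonds form, C8-C5 and C7-C6; C5-C6, C7-C1 and C8-C9 drop to single bonds and C9-C1 rises to a double bond.

What should a chemist make of that from the drawing alone? The forecaster judged the pyrone an electron-poor diene and pictured the amide nitrogen pushing electron density onto C6. It reasoned that this polarity should help the barrier. It also expected a cost from giving up the delocalisation of the ring and from building a quaternary carbon at C5, and it thought these effects would lift the barrier above that of a simple diene and alkene. The forecaster reasoned that turning two pi bonds into two sigma bonds should release plenty of energy. It expected the lost delocalisation and the lactone bridge to take back part of that gain, and it concluded that the step would still be clearly downhill.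

Time for numbers: what follows is electronic energy at ωB97M-V/def2-TZVP on geometries from B3LYP-D3(BJ)/def2-SVP in the gas phase wherever nothing else is named, with each barrier counted from the separated molecules. The calculation puts the climb at an 18.8 kcal/mol barrier in electronic energy above the separated molecules at ωB97M-V/def2-TZVP//B3LYP-D3(BJ)/def2-SVP in the gas phase. The blind forecast of 25.0 kcal/mol for the barrier in electronic energy above the separated molecules at ωB97M-V/def2-TZVP//B3LYP-D3(BJ)/def2-SVP in the gas phase lies 6.2 kcal/mol over the calculated value.

Now work through the corrections, one kind of energy at a time. Zero-point energy brings a 20.9 kcal/mol barrier in electronic energy with zero-point energy above the separated molecules at ωB97M-V/def2-TZVP//B3LYP-D3(BJ)/def2-SVP in the gas phase. Enthalpy leaves a 19.9 kcal/mol barrier in enthalpy above the separated molecules at ωB97M-V/def2-TZVP//B3LYP-D3(BJ)/def2-SVP in the gas phase. The next entry is a 35.9 kcal/mol barrier in free energy (harmonic, 1 atm) above the separated molecules at ωB97M-V/def2-TZVP//B3LYP-D3(BJ)/def2-SVP in the gas phase. Treating the low modes differently leaves a 35.8 kcal/mol barrier in free energy (low modes after Grimme, 1 atm) above the separated molecules at ωB97M-V/def2-TZVP//B3LYP-D3(BJ)/def2-SVP in the gas phase. The standard state fixes the concentration at which each dissolved species is counted, and every free energy refers to that choice. Changing it gives a 34.0 kcal/mol barrier in free energy (harmonic, 1 M) above the separated molecules at ωB97M-V/def2-TZVP//B3LYP-D3(BJ)/def2-SVP in the gas phase. With the low-mode treatment, the step shows a 33.9 kcal/mol barrier in free energy (low modes after Grimme, 1 M) above the separated molecules at ωB97M-V/def2-TZVP//B3LYP-D3(BJ)/def2-SVP in the gas phase.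

The count can also start from the pair lying together, and there the calculation has a 28.0 kcal/mol barrier in electronic energy above the complex of the two partners at ωB97M-V/def2-TZVP//B3LYP-D3(BJ)/def2-SVP in the gas phase. From that same start, the saddle point also stands at a 31.3 kcal/mol barrier in free energy (harmonic, 1 M) above the complex of the two partners at ωB97M-V/def2-TZVP//B3LYP-D3(BJ)/def2-SVP in the gas phase. How far apart do the two starting points lie? Counted from the complex of the two partners the barrier in electronic energy at B3LYP-D3(BJ)/def2-SVP in the gas phase is 11.8 kcal/mol higher than counted from the separated molecules. Keep basis-set superposition in mind: with a double-zeta basis, partners that sit close use each other's basis functions, so the complex and the saddle point both come out a few kcal/mol too low relative to the separated molecules.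

Now to where the step leads. The path closes with a reaction energy in electronic energy between the minima at the two ends of the path at ωB97M-V/def2-TZVP//B3LYP-D3(BJ)/def2-SVP in the gas phase that comes to -15.8 kcal/mol. The calculation also has a reaction energy in electronic energy between the minima at the two ends of the path at B3LYP-D3(BJ)/def2-SVP in the gas phase that comes to -8.2 kcal/mol. The step further shows a reaction energy in electronic energy between the separate, relaxed molecules of the two sides at ωB97M-V/def2-TZVP//B3LYP-D3(BJ)/def2-SVP in the gas phase that comes to -27.5 kcal/mol. The blind forecast of -22.0 kcal/mol for the reaction energy in electronic energy between the separate, relaxed molecules of the two sides at ωB97M-V/def2-TZVP//B3LYP-D3(BJ)/def2-SVP in the gas phase lies 5.5 kcal/mol over the calculated value.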